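`F[C:9](=[CH2:2])[CH:4]=[O:8].CO[C:5](OC)=[CH2:7]`

Two bonds have to be made: C2-C5 forms and O8-C7 forms. Nothing is broken outright. The partners are `F[C:9](=[CH2:2])[CH:4]=[O:8]` and `CO[C:5](OC)=[CH2:7]`, and the product is `CO[C:5]1(OC)[CH2:2][C:9](F)=[CH:4][O:8][CH2:7]1`, a six-membered ring as drawn. Reading the drawings on: C2-C9 drops to a single bond, C4-O8 drops to a single bond, C5-C7 drops to a single bond, and C9-C4 rises to a double bond. C9 bears the fluorine, C5 bears both methoxy groups, and in the product C5 is joined to C2 while the methylene carbon C7 is joined to O8.

So much for the drawings. What has to be known next is the height of the saddle point, and a height means nothing until its convention is fixed. Here the level is B3LYP-D3(BJ)/def2-SVP in the gas phase and the energies are given in electronic energy, unless something else is named; a barrier is counted from the separated molecules. The saddle point and the minima on both sides were optimised at that level; each other level is a single point on those geometries.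

How high is the climb at the geometry's own level? The calculation finds a 29.1 kcal/mol barrier in electronic energy above the separated molecules at B3LYP-D3(BJ)/def2-SVP in the gas phase. And what does the ring closure return? The same treatment yields a reaction energy in electronic energy between the separate, relaxed molecules of the two sides at B3LYP-D3(BJ)/def2-SVP in the gas phase that comes to -27.1 kcal/mol.

How firmly does that barrier stand once the level is changed? Take first the level whose name differs only by the missing dispersion term. It gives a 37.4 kcal/mol barrier in electronic energy above the separated molecules at B3LYP/def2-SVP//B3LYP-D3(BJ)/def2-SVP in the gas phase, and going from B3LYP-D3(BJ)/def2-SVP to B3LYP/def2-SVP//B3LYP-D3(BJ)/def2-SVP, in electronic energy in the gas phase, raises the barrier, counted from the separated molecules, by 8.3 kcal/mol. Its answer for the two sides is a reaction energy in electronic energy between the separate, relaxed molecules of the two sides at B3LYP/def2-SVP//B3LYP-D3(BJ)/def2-SVP in the gas phase that comes to -19.7 kcal/mol.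

What if only the basis set is exchanged? The result is a 28.0 kcal/mol barrier in electronic energy above the separated molecules at B3LYP-D3(BJ)/6-31G(d)//B3LYP-D3(BJ)/def2-SVP in the gas phase. Against the geometry's own level, going from B3LYP-D3(BJ)/def2-SVP to B3LYP-D3(BJ)/6-31G(d)//B3LYP-D3(BJ)/def2-SVP, in electronic energy in the gas phase, lowers the barrier, counted from the separated molecules, by 1.1 kcal/mol.

Two further levels remain to be asked. One of them returns a 27.9 kcal/mol barrier in electronic energy above the separated molecules at PBE0-D3(BJ)/def2-SVP//B3LYP-D3(BJ)/def2-SVP in the gas phase; here going from B3LYP-D3(BJ)/def2-SVP to PBE0-D3(BJ)/def2-SVP//B3LYP-D3(BJ)/def2-SVP, in electronic energy in the gas phase, lowers the barrier, counted from the separated molecules, by 1.2 kcal/mol. The other returns a 34.7 kcal/mol barrier in electronic energy above the separated molecules at ωB97X-D/def2-SVP//B3LYP-D3(BJ)/def2-SVP in the gas phase. For this level, going from B3LYP-D3(BJ)/def2-SVP to ωB97X-D/def2-SVP//B3LYP-D3(BJ)/def2-SVP, in electronic energy in the gas phase, raises the barrier, counted from the separated molecules, by 5.6 kcal/mol.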